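`O=[C:9]=[CH:6]Br.c1csc([CH:3]=[O:8])c1>>O=[C:9]1[C@@H:6](Br)[C@@H:3](c2cccs2)[O:8]1`

`O=[C:9]=[CH:6]Br.Fc1ccc([CH:3]=[O:8])cc1>>O=[C:9]1[C@@H:6](Br)[C@@H:3](c2ccc(F)cc2)[O:8]1`

As drawn, from left to right, either reaction is a [2+2] cycloaddition of a ketene with a carbonyl compound to a beta-lactone.

One thing changes between the two drawings: the group on C3, which is a 2-thienyl ring in the 2-thienyl member and a 4-fluorophenyl ring in the 4-fluorophenyl member. The rest of the two drawings is the same. Both members start from bromoketene, whose end carbon C6 carries a bromine and one hydrogen. Its central carbon C9 is double-bonded to C6 and to its own oxygen. The other partner in each member is an aldehyde, with C3 as its carbonyl carbon and O8 as its oxygen. In both reactions two bonds form: C6-C3 and C9-O8. C6-C9 drops to a single bond, and C3-O8 drops to a single bond. No atom leaves. The changed group sits directly on C3, an atom that takes on a new bond. The sulfur of the 2-thienyl ring is bonded to the ring carbon that carries C3; the fluorine of the 4-fluorophenyl ring stands opposite that carbon. Each product is a beta-lactone, a four-membered ring of three carbons and one oxygen. Bromine stays on C6, and the changed group stays on C3.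

The barriers are given in electronic energy, all of them at B3LYP-D3(BJ)/def2-SVP; the two barriers have the same kind of zero: the separated molecules; each structure is the one optimised in the gas phase, with the solvent model added by a single-point calculation; two barriers that lie 1.0 kcal/mol or less apart count as too close to call.

For the 2-thienyl member the barrier in the gas phase is 13.0 kcal/mol, for the 4-fluorophenyl member it is 13.9 kcal/mol; at 0.9 kcal/mol apart the two are too close to call.

In a conductor-like polarizable continuum model of acetonitrile, the 2-thienyl member has a barrier of 12.2 kcal/mol and the 4-fluorophenyl member one of 13.4 kcal/mol; the 2-thienyl member's is the lower by 1.2 kcal/mol.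

The 2-thienyl member's barrier moves by -0.8 kcal/mol from the gas phase to the conductor-like model of acetonitrile, the 4-fluorophenyl member's by -0.5 kcal/mol; the gap between the two, counted as the 4-fluorophenyl member's barrier less the 2-thienyl member's, changes from +0.9 kcal/mol to +1.2 kcal/mol, by 0.3 kcal/mol.

Taking the counted pairs of the class together, 455 pairs of 355 reactions, a gap moves by 0.7 kcal/mol in the median where a barrier moves by 0.9 kcal/mol (sizes alone), and by 1.5 kcal/mol or less in eight pairs of ten; 332 of the pairs have a gap that is called in the gas phase: in the conductor-like model of acetonitrile the order is kept in 306 of these, turned round in 5 and too close to call in 21; this pair is among those counted.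

When a further pair of the class is taken up, the gap in the gas phase carries over to the conductor-like model of acetonitrile as it is, within 1.5 kcal/mol in eight cases of ten; a barrier by itself moves by 0.9 kcal/mol in the median, more than a gap (0.7 kcal/mol) but less than twice as far; these numbers leave aside how near the continuum model comes to the truth.

This pair's gap moves by 0.3 kcal/mol, within the allowance of 1.5 kcal/mol; too close to call in the gas phase, the pair's order is called in the conductor-like model of acetonitrile: the 2-thienyl member has the lower barrier.

How often such an estimate holds was counted on some computed cases of the class; for further cases it may hold less often.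

The gas-phase barriers are better taken from ωB97M-V/def2-TZVP, which on the same geometries gives 20.6 kcal/mol for the 2-thienyl member and 20.1 kcal/mol for the 4-fluorophenyl member. In acetonitrile, by the same solvent shifts as above, they become 19.8 kcal/mol for the 2-thienyl member and 19.6 kcal/mol for the 4-fluorophenyl member, so there the two barriers are too close to rank.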